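Look first at what sits on and next to the reacting atoms. In `Br[c:4]1[cH:9][cH:7]o[cH:8]1` the ring has five atoms. C7 and C8 are the two carbons joined to the ring oxygen, C4 bears the bromine and is joined to C8, and C9 carries only a hydrogen and is joined to C7. The partner `C[N:5]=[O:1]` offers N5, which bears a methyl group, and O1. Which bonds must change? C8-N5 forms and C7-O1 forms. In the drawing C4-C9 rises to a double bond, and N5-O1 drops to a single bond. The reacting atoms form a ring of six atoms at the transition state, which has the exo shape, and you arrive at the bicyclic product `CN1O[C@@H]2C=C(Br)[C@H]1O2`.

What would you expect from the structures alone? The forecaster reasoned that the nitrogen-oxygen double bond is weak and polar, so that the barrier should be low for a cycloaddition. The forecaster thought that the bromine would push the barrier up slightly. It reasoned that the five-membered ring gives up its cyclic stabilisation, so the release of energy should be limited.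

Now you need an energy, and with it a convention: unless something else is named, an energy here is an electronic energy at ωB97M-V/def2-TZVP on geometries from B3LYP-D3(BJ)/def2-SVP in the gas phase, and a barrier is counted from the separated molecules. For the saddle point the calculation finds a barrier of 22.4 kcal/mol in electronic energy above the separated molecules at ωB97M-V/def2-TZVP//B3LYP-D3(BJ)/def2-SVP in the gas phase. On the height of the climb, the blind forecast of 18.0 kcal/mol for the barrier in electronic energy above the separated molecules at ωB97M-V/def2-TZVP//B3LYP-D3(BJ)/def2-SVP in the gas phase came out 4.4 kcal/mol too low. The product side shows a reaction energy in electronic energy between the separate, relaxed molecules of the two sides at ωB97M-V/def2-TZVP//B3LYP-D3(BJ)/def2-SVP in the gas phase that comes to -8.4 kcal/mol. The blind forecast of -9.0 kcal/mol for the reaction energy in electronic energy between the separate, relaxed molecules of the two sides at ωB97M-V/def2-TZVP//B3LYP-D3(BJ)/def2-SVP in the gas phase came out 0.6 kcal/mol too low, which counts as a hit.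

Is that one value the barrier? It is one of several, so walk with me through the kinds of energy. With the vibrations at rest included, going from electronic energy to electronic energy with zero-point energy at B3LYP-D3(BJ)/def2-SVP in the gas phase raises the barrier, counted from the separated molecules, by 1.9 kcal/mol. The enthalpy of activation is the difference in heat content between the transition state and the chosen starting point, thermal terms included. For this step, going from electronic energy to enthalpy at B3LYP-D3(BJ)/def2-SVP in the gas phase moves the barrier, counted from the separated molecules, by 1.0 kcal/mol, which counts as about the same. The next kind on the list is the free energy, where going from electronic energy to free energy (harmonic, 1 atm) at B3LYP-D3(BJ)/def2-SVP in the gas phase raises the barrier, counted from the separated molecules, by 14.7 kcal/mol. With the low modes treated after Grimme and the standard state changed, you get a barrier of 35.4 kcal/mol in free energy (low modes after Grimme, 1 M) above the separated molecules at ωB97M-V/def2-TZVP//B3LYP-D3(BJ)/def2-SVP in the gas phase.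

And from where do you count? The two partners can form a complex, which is a starting point of its own. From that zero the same saddle point has a barrier of 25.2 kcal/mol in electronic energy above the complex of the two partners at ωB97M-V/def2-TZVP//B3LYP-D3(BJ)/def2-SVP in the gas phase.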